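What could the forecaster see, and what was hidden from it? It saw the two structures, `CC(C)(CN)ON` and `CC(C)(N)CON`, and the four bonds that change. It saw no energy and no length from the calculation. In the labelled drawing `C[C:6](C)([O:1]N)[CH2:7][NH2:8]>>C[C:6](C)([NH2:8])[CH2:7][O:1]N` the aminooxy oxygen O1 sits on C6, the carbon that carries two methyl groups, and the amine nitrogen N8 sits on the methylene carbon C7. C6-O1 and C7-N8 break. C6-N8 and C7-O1 form. The reacting atoms make a ring of four atoms at the transition state.

The forecaster pictured both migrating atoms bridging the carbon-carbon bond at once. It reasoned that neither migrating group has a low-lying empty orbital to take up electron density, so the swap of a neutral closed-shell molecule should be very costly. The forecaster thought that the two methyl groups would steady any positive character at C6 only slightly. The forecaster argued that both sides carry one carbon-oxygen and one carbon-nitrogen bond, so the exchange should be close to thermoneutral. The transition state should then be central, and the breaking and forming bonds at C7 were expected to be stretched alike.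

What has to be known to begin with is the geometry at C7. For the bond to oxygen, the optimised saddle point has C7-O1 measuring 2.25 Å at the transition state, set against C7-O1 measuring 1.42 Å at the product end of the path. On this contact, the blind forecast of 2.05 Å for C7-O1 at the transition state is 0.20 Å shorter than the calculated value. And the bond from C7 to nitrogen? It begins as C7-N8 measuring 1.46 Å at the reactant end of the path, and the saddle point shows C7-N8 measuring 1.63 Å at the transition state. The forecast of 2.05 Å for C7-N8 is 0.42 Å longer than the calculated value.

How are things at C6? There the structure has C6-O1 measuring 2.45 Å and C6-N8 measuring 1.71 Å.

Lengths alone do not tell how much bonding remains, and a second measure is needed; the charges are IAO charges and the bond orders are of Wiberg's kind, in the IAO basis, at B3LYP-D3(BJ)/def2-SVP. By that measure C6-O1 stands at 93% of its change in bond order at the transition state, and C6-N8 stands at 63% of its change in bond order. At the methylene carbon, C7-N8 stands at 30% of its change in bond order, and C7-O1 stands at 14% of its change in bond order. Where does the charge sit meanwhile? The oxygen goes from O1 with a charge of -0.35 e at the reactant end of the path to O1 with a charge of -0.70 e at the transition state.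

What do the four bonds come to as a set? On average the four forming and breaking bonds stand at 50% of their change in bond order. As to the place of the saddle point on the path, the blind forecast that the transition state would be central holds: this is a central transition state.

How high is the climb? An energy needs its convention: barriers are counted from the minimum at the reactant end of the path; unless something else is named they are given in electronic energy, in the gas phase, at M06-2X/def2-TZVP//B3LYP-D3(BJ)/def2-SVP. The two ends are separated by a reaction energy of 2.5 kcal/mol in electronic energy between the minima at the two ends of the path at M06-2X/def2-TZVP//B3LYP-D3(BJ)/def2-SVP in the gas phase. The calculation finds a barrier in electronic energy above the minimum at the reactant end of the path at M06-2X/def2-TZVP//B3LYP-D3(BJ)/def2-SVP in the gas phase that comes to 85.4 kcal/mol. For the height, the blind forecast of 58.0 kcal/mol for the barrier in electronic energy above the minimum at the reactant end of the path at M06-2X/def2-TZVP//B3LYP-D3(BJ)/def2-SVP in the gas phase lies 27.4 kcal/mol under the calculated value.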